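Bonds to make and break in `C[C:4]#[N+:2][N-:3][C:6](C1CCC1)=[CH2:5]>>C[C:4]1=[N:2][N:3]=[C:6](C2CCC2)[CH2:5]1`: C4-C5 is the one to make, and every other change is a change of order between atoms that stay bonded. As drawn, from left to right, this step is a 1,5-electrocyclisation of an N-vinyl nitrile imine.

The reactant is an open chain of reacting atoms, running C4, N2, N3, C6, C5 in that order. C4 carries a methyl group and is triple-bonded to N2. N2 bears the formal positive charge and N3 the formal negative charge, and neither nitrogen carries any substituent beyond its neighbours in the chain. N3 is singly bonded to C6. C6 carries the cyclobutyl group and is double-bonded to C5, a terminal methylene carbon with two hydrogens. The four-membered ring of the cyclobutyl group stays as drawn on both sides of the arrow, and the methyl group does too. So the two ends of the chain, C4 and C5, are the atoms that have to meet.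

Now the changes, read off the drawing. C4-C5 forms and joins the two chain ends. C4-N2 drops to a double bond. N3-C6 rises to a double bond. C6-C5 drops to a single bond. N3-N2 is drawn as a single bond on both sides of the arrow. No hydrogen moves anywhere in the step.

The product is a neutral five-membered ring with two carbon-nitrogen double bonds. Its methylene carbon C5 now sits between C4 and C6, while C4 keeps the methyl group and C6 keeps the cyclobutyl group.

Gas phase, electronic energies, barriers from the reactant at its lowest located minimum; the geometries come from B3LYP-D3(BJ)/def2-SVP. At B3LYP-D3(BJ)/def2-SVP this step's barrier is 17.6 kcal/mol, at B3LYP-D3(BJ)/def2-TZVP 16.5 kcal/mol: a move by -1.1 kcal/mol. Over 100 steps of the class, computed alike, that change has a median of -1.2 kcal/mol; its middle eight tenths run from -1.5 kcal/mol to -0.8 kcal/mol: this step lies inside that span. A next step of this class computed alike: its barrier at B3LYP-D3(BJ)/def2-SVP plus the class's median, give or take 0.4 kcal/mol, is what to expect at B3LYP-D3(BJ)/def2-TZVP: it held in eight of ten or more of these steps. This step's own sum, 16.4 kcal/mol, misses its barrier at B3LYP-D3(BJ)/def2-TZVP by 0.1 kcal/mol: within the allowance; without the median added the miss is 1.1 kcal/mol; this step is itself among the 100 steps counted.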